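Note to self, start from the drawing: `C1CC1/[CH:8]=[CH:3]/[CH:4]=[CH2:6].FC(F)[CH:7]=[O:5]>>FC(F)[C@@H:7]1[C@H:8](C2CC2)[CH:3]=[CH:4][CH2:6][O:5]1`. On the left, `[CH2:6]=[CH:4]/[CH:3]=[CH:8]/C1CC1` is a chain of four carbons, C8, C3, C4 and C6, with C8-C3 and C4-C6 drawn as double bonds. C8 carries the cyclopropyl ring and C6 is a plain methylene end. Its partner `[O:5]=[CH:7]C(F)F` is an aldehyde: C7 is double-bonded to O5 and carries the difluoromethyl group.

As drawn, from left to right, this step is a hetero-Diels-Alder reaction of a diene with a heterodienophile.

Now read the two sides against each other. Two bonds form, C8-C7 and C6-O5, so the cyclopropyl-bearing carbon gets joined to the carbon with the difluoromethyl group, and the methylene end gets joined to oxygen. C8-C3 drops to a single bond, C4-C6 drops to a single bond, and C7-O5 drops to a single bond. C3-C4 rises to a double bond. The product `FC(F)[C@H:7]1[O:5][CH2:6][CH:4]=[CH:3][C@H:8]1C1CC1` is a six-membered ring with one oxygen in it, and its two substituents stand on neighbouring ring carbons, C7 and C8.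

The saddle point has the reacting atoms in a ring of six atoms, and its shape is endo, with the difluoromethyl group as the reference. That saddle point and the minima on both sides were optimised at B3LYP-D3(BJ)/def2-SVP in the gas phase. Every other level below is a single point on those geometries.

Open questions for these notes: how high is the barrier at the level of the geometry? What does each other level give for the same saddle point, and how big is the shift? What happens to the reaction energy from one level to the next?

Unless something else is named, an energy here is an electronic energy at B3LYP-D3(BJ)/def2-SVP in the gas phase and a barrier is counted from the separated molecules. The reference number for everything below is a barrier that comes to 14.2 kcal/mol above the separated molecules, in electronic energy at B3LYP-D3(BJ)/def2-SVP in the gas phase. For the whole step, the calculation has a reaction energy that comes to -28.5 kcal/mol between the separate, relaxed molecules of the two sides, in electronic energy at B3LYP-D3(BJ)/def2-SVP in the gas phase.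

Take the level with the same basis set and another functional to begin with, where the calculation has a barrier that comes to 12.3 kcal/mol above the separated molecules, in electronic energy at PBE0-D3(BJ)/def2-SVP//B3LYP-D3(BJ)/def2-SVP in the gas phase. Beside it stands a reaction energy that comes to -37.1 kcal/mol between the separate, relaxed molecules of the two sides, in electronic energy at PBE0-D3(BJ)/def2-SVP//B3LYP-D3(BJ)/def2-SVP in the gas phase. As a shift, from B3LYP-D3(BJ)/def2-SVP to PBE0-D3(BJ)/def2-SVP//B3LYP-D3(BJ)/def2-SVP the barrier, counted from the separated molecules, falls by 1.9 kcal/mol; both barriers are in electronic energy in the gas phase.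

Next is the level that carries the name of the geometry's functional with a different basis set, and here the saddle point sits at a barrier that comes to 22.7 kcal/mol above the separated molecules, in electronic energy at B3LYP/6-31G(d)//B3LYP-D3(BJ)/def2-SVP in the gas phase. The step as a whole comes with a reaction energy that comes to -19.8 kcal/mol between the separate, relaxed molecules of the two sides, in electronic energy at B3LYP/6-31G(d)//B3LYP-D3(BJ)/def2-SVP in the gas phase. As a shift, from B3LYP-D3(BJ)/def2-SVP to B3LYP/6-31G(d)//B3LYP-D3(BJ)/def2-SVP the barrier, counted from the separated molecules, rises by 8.5 kcal/mol; both barriers are in electronic energy in the gas phase.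

The last level changes both name parts, functional and basis set, and gives a barrier that comes to 20.6 kcal/mol above the separated molecules, in electronic energy at M06-2X/def2-TZVP//B3LYP-D3(BJ)/def2-SVP in the gas phase. For the whole step it gives a reaction energy that comes to -29.5 kcal/mol between the separate, relaxed molecules of the two sides, in electronic energy at M06-2X/def2-TZVP//B3LYP-D3(BJ)/def2-SVP in the gas phase. As a shift, from B3LYP-D3(BJ)/def2-SVP to M06-2X/def2-TZVP//B3LYP-D3(BJ)/def2-SVP the barrier, counted from the separated molecules, rises by 6.4 kcal/mol; both barriers are in electronic energy in the gas phase.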